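I start with the two molecules as drawn. `O=[C:7]=[CH2:2]` has a methylene end, C2, joined by a double bond to the carbonyl carbon C7, and C7 also carries the oxygen. `CC(C)(C(F)(F)F)[C:5]#[CH:9]` has a triple bond between C5 and C9. C9 has one hydrogen and no other substituent. C5 carries a quaternary carbon, and that carbon holds two methyl groups and a trifluoromethyl group.

I see two ways to join these ends. Each product as drawn holds a four-membered ring with a carbonyl group in it. One way runs `O=[C:7]=[CH2:2].CC(C)(C(F)(F)F)[C:5]#[CH:9]>>CC(C)(C(F)(F)F)[C:5]1=[CH:9][C:7](=O)[CH2:2]1`. Here C2-C5 forms and C7-C9 forms. This is the unsubstituted carbon to carbonyl carbon path. The other way runs `O=[C:7]=[CH2:2].CC(C)(C(F)(F)F)[C:5]#[CH:9]>>CC(C)(C(F)(F)F)[C:5]1=[CH:9][CH2:2][C:7]1=O`. Here C2-C9 forms and C7-C5 forms. This is the substituted carbon to carbonyl carbon path. On both, the bond between C2 and C7 drops to a single bond, and the bond between C5 and C9 drops to a double bond.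

From the structures one would expect C7 to be the electrophilic site, and the alkyne should supply the electrons. The forecaster reasoned that attack of C7 on one alkyne carbon would leave positive character on the other. The forecaster thought that C5 would carry that character better than C9. The forecaster judged that the trifluoromethyl group would weaken this only somewhat. The forecaster pictured the alkyne carbon paired with C7 as the tighter site of the approach. The forecaster reasoned that the quaternary carbon should stay away from C7. The forecaster expected that the unsubstituted carbon to carbonyl carbon path would have the lower barrier.

Unless something else is named, an energy here is an electronic energy at ωB97M-V/def2-TZVP on geometries from B3LYP-D3(BJ)/def2-SVP in the gas phase, and a barrier is counted from the separated molecules. Now the barriers. The blind forecast that the unsubstituted carbon to carbonyl carbon path would have the lower barrier does not hold: the barrier in electronic energy above the separated molecules at ωB97M-V/def2-TZVP//B3LYP-D3(BJ)/def2-SVP in the gas phase on the substituted carbon to carbonyl carbon path, 29.9 kcal/mol, and that on the unsubstituted carbon to carbonyl carbon path, 30.4 kcal/mol, are about the same. Side by side, the barrier in electronic energy above the separated molecules at ωB97M-V/def2-TZVP//B3LYP-D3(BJ)/def2-SVP in the gas phase of the unsubstituted carbon to carbonyl carbon path and that of the substituted carbon to carbonyl carbon path lie 0.5 kcal/mol apart, which counts as about the same. The substituted carbon to carbonyl carbon path and the unsubstituted carbon to carbonyl carbon path lie too close to name a winner.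

I now follow each path to its transition state, and I use bond orders for that. By bond order is meant the Wiberg bond order in the IAO basis, by charge the IAO charge, at B3LYP-D3(BJ)/def2-SVP.

I take the path with C9 on C7. C2-C5 has made 27% of its change in bond order at the transition state of the unsubstituted carbon to carbonyl carbon path. For the bond at the carbonyl carbon, C7-C9 has made 65% of its change in bond order. Set side by side, at the transition state of the unsubstituted carbon to carbonyl carbon path, C2-C5 is less advanced than C7-C9.

Now the path with C5 on C7. C2-C9 has made 28% of its change in bond order at the transition state of the substituted carbon to carbonyl carbon path. For the bond at the carbonyl carbon on this path, C7-C5 has made 62% of its change in bond order. Set side by side, C7-C5 is further along than C2-C9 at the transition state of the substituted carbon to carbonyl carbon path.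

Where does each saddle point sit between its two ends? The transition state is central in both paths.

Next I read the charges on the two alkyne carbons at each saddle point. One pair is C9 with a charge of -0.17 e at the transition state of the unsubstituted carbon to carbonyl carbon path and C5 with a charge of 0.09 e. The other pair is C5 with a charge of -0.01 e at the transition state of the substituted carbon to carbonyl carbon path and C9 with a charge of -0.08 e. That leaves the two carbons of `[CH2:2]=[C:7]=O`: the two paths are about the same in the charge on C2 and the charge on C7, all at the transition state.

Now the products. The reaction energy in electronic energy between the separate, relaxed molecules of the two sides at ωB97M-V/def2-TZVP//B3LYP-D3(BJ)/def2-SVP in the gas phase on the substituted carbon to carbonyl carbon path, -40.5 kcal/mol, and that on the unsubstituted carbon to carbonyl carbon path, -40.1 kcal/mol, are about the same.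

A second pair of barriers remains. The barrier in electronic energy above the separated molecules at B3LYP-D3(BJ)/def2-SVP in the gas phase on the substituted carbon to carbonyl carbon path, 22.8 kcal/mol, and that on the unsubstituted carbon to carbonyl carbon path, 22.6 kcal/mol, are about the same.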